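What has to be made in this step, and what has to be broken? The drawing settles that much: `Cl[C:4]([CH:1]=[CH2:9])=[CH2:5].O=[N+]([O-])/[CH:2]=[CH:8]/C(F)(F)F>>O=[N+]([O-])[C@H:2]1[CH2:9][CH:1]=[C:4](Cl)[CH2:5][C@@H:8]1C(F)(F)F`. C9 and C5 are the two methylene ends of one molecule, and C2 and C8 are the two carbons of the double bond in the other. C9-C2 forms and C5-C8 forms. The drawing marks no bond that parts entirely. C9-C1 drops to a single bond, C4-C5 drops to a single bond and C2-C8 drops to a single bond, and C1-C4 rises to a double bond. The chlorine stays on C4, the nitro group on C2 and the trifluoromethyl group on C8. In the drawn product C2, C9, C1, C4, C5 and C8 close a ring.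

The step drawn here, read from left to right, is a Diels-Alder reaction.

What has to be known before a barrier can be quoted? Which structures it rests on, for a start. The saddle point and the minima on both sides were optimised at B3LYP-D3(BJ)/def2-SVP. At that saddle point the reacting atoms form a ring of six atoms, and the transition state is endo, with the nitro group as the reference group. Each other level named below is a single point on these structures.

That leaves the questions a sceptic has to put. How far does the barrier shift with the dispersion term? How far with a change of basis set alone? And how far at M06-2X/6-31G(d), which differs in both functional and basis set?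

The convention comes before any number. The setting, unless another is named: electronic energy, B3LYP-D3(BJ)/def2-SVP, the gas phase, with a barrier measured from the separated molecules.

Begin with the dispersion term. At B3LYP-D3(BJ)/def2-SVP, in electronic energy, the D3(BJ) dispersion term lowers the barrier, counted from the separated molecules, by 10.6 kcal/mol. Next comes the change of basis set. With B3LYP-D3(BJ)/def2-SVP as the reference, B3LYP-D3(BJ)/6-31G(d)//B3LYP-D3(BJ)/def2-SVP moves the barrier, counted from the separated molecules, by no more than 0.4 kcal/mol, in electronic energy in the gas phase: the two values count as about the same. The third question concerns the change of both functional and basis set. With B3LYP-D3(BJ)/def2-SVP as the reference, M06-2X/6-31G(d)//B3LYP-D3(BJ)/def2-SVP gives a barrier, counted from the separated molecules, that is 1.9 kcal/mol higher, in electronic energy in the gas phase.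

With the shifts in hand, what are the barriers themselves, taken in the same order of levels? Keeping the structures of the saddle point and of the minima on both sides as B3LYP-D3(BJ)/def2-SVP gave them, the barrier in electronic energy above the separated molecules in the gas phase is 5.1 kcal/mol at B3LYP-D3(BJ)/def2-SVP, 15.7 kcal/mol at B3LYP/def2-SVP, 4.7 kcal/mol at B3LYP-D3(BJ)/6-31G(d) and 7.0 kcal/mol at M06-2X/6-31G(d).

The two ends of the path deserve the same question: what separates the two sides of the step, level by level? The sequence opens with a -55.7 kcal/mol reaction energy in electronic energy between the separate, relaxed molecules of the two sides at B3LYP-D3(BJ)/def2-SVP in the gas phase. Next stands a -46.4 kcal/mol reaction energy in electronic energy between the separate, relaxed molecules of the two sides at B3LYP/def2-SVP//B3LYP-D3(BJ)/def2-SVP in the gas phase. The change of basis set brings a -54.9 kcal/mol reaction energy in electronic energy between the separate, relaxed molecules of the two sides at B3LYP-D3(BJ)/6-31G(d)//B3LYP-D3(BJ)/def2-SVP in the gas phase. The sequence closes with a -61.2 kcal/mol reaction energy in electronic energy between the separate, relaxed molecules of the two sides at M06-2X/6-31G(d)//B3LYP-D3(BJ)/def2-SVP in the gas phase. Outside that comparison, ωB97M-V/def2-TZVP, which benchmarks usually find more accurate, gives this step a barrier of 12.7 kcal/mol and a reaction energy of -55.1 kcal/mol on the same geometries.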